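Look at what sits around the reacting atoms in `CNC(=O)[C@@H](C(C)C)[N@@H+:3](Cc1ccc(OCc2ccccc2)cc1)[C@@:4](Oc1ccccc1)(OC(C)(C)C)[O-:11].[nH:8]1cccc[c:9]1=[O:6]>>c1(COc2ccc(cc2)C[N:3]([C@@H](C(=O)NC)C(C)C)[C@@:4]([OH:11])(Oc2ccccc2)OC(C)(C)C)ccccc1.[n:8]1cccc[c:9]1[OH:6]`. Start at C4: you see it carrying O11 with a formal negative charge, a phenoxy group, a tert-butoxy group and N3. N3 has a formal positive charge, and it bears H3, a benzyl group with a benzyloxy substituent, and the carbon that holds the isopropyl and methylamide groups. And the partner? In the pyridone, N8 bears H8, and its neighbour C9 carries O6 as a carbonyl oxygen. Which bonds have to change? Two bonds form, O11-H8 and H3-O6, and two break, N3-H3 and N8-H8. In the products, then, O11 bears the former H8 and O6 bears the former H3. What happens here is a proton relay through 2-pyridone which converts a zwitterionic tetrahedral adduct into the neutral form.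

What would you expect from these structures alone? The forecaster reasoned that neutralising the adjacent charges should release much energy. It pictured H8 reaching O11 almost without resistance. It expected O6 then to pull H3 off N3, and the highest point should involve mainly H3 in flight. The forecaster judged that H3 should lie nearer N3 than O6 at the transition state, with N3-H3 clearly stretched. It expected zero-point loss in the moving protons to bring the free energy barrier down further.

Now to the calculation. What do the four bonds look like at the transition state? The optimised structure shows O11-H8 of length 1.39 Å and H3-O6 at 1.07 Å and N3-H3 at 1.55 Å and N8-H8 at 1.14 Å in the transition state. Take the breaking bond to H3 next. The forecast of 1.20 Å for N3-H3 was 0.35 Å too short. And the forming bond to H3? The forecast of 1.33 Å for H3-O6 came out 0.26 Å too long.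

You will want the outer pictures for comparison, and the computation shows N3-H3 measuring 1.04 Å at the start of the path and an N8-H8 distance of 1.03 Å at the path's reactant end. Opposite these stand an O11-H8 distance of 1.00 Å at the product end of the path and an H3-O6 distance of 0.98 Å at the path's end.

Lengths are one measure, and bond orders are another. Wiberg bond orders were taken from GFN2-xTB. What do you find for the bonds to H3? The saddle point has H3-O6 with a bond order of 0.65 in the transition state and N3-H3 with a bond order of 0.20. For the bonds to H8, you read O11-H8 with a bond order of 0.27 and N8-H8 with a bond order of 0.61. The guess that H8 would reach O11 first, leaving mainly H3 in flight, did not hold: H3 is already mostly on O6 while H8 is still mostly on N8. And the carbon-oxygen bonds at O11 and O6? Here the computed structure has C4-O11 with a bond order of 1.16 and O6-C9 with a bond order of 1.27.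

Only now can you ask how high the barrier is. Both energies and geometries rest on OrbMol v2, a neural network potential. Energies are gas-phase free energy (low modes treated after Grimme, 1 atm and 298 K), counted from the minimum on the reactant side, unless noted; in that minimum the molecules lie together as a single complex. For this step the calculation gives a 7.2 kcal/mol barrier. The blind forecast of 3.0 kcal/mol for the barrier lay 4.2 kcal/mol too low. The barrier belongs to a single starting conformer.

Where does the step finish? The balance between the two sides comes out as a reaction energy of 3.3 kcal/mol, from the first minimum to the last, where the products remain together as one complex. At this level the step is uphill between those minima, so the guess that it would release much energy did not hold. The potential imitates ωB97M-V/def2-TZVPD. To match DFT on like steps, the energy of the saddle point was lowered by three tenths of a kcal/mol.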